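In `N#CC[N:4]=[N+:6]=[N-:3]` the nitrogen N4 carries a methylene group that bears a cyano group, and N3 is the free end of the azide. In `CC(=O)N[CH:5]=[CH2:7]` the carbon C5 carries the nitrogen of an acetamido group, and C7 is an unsubstituted methylene end. N4-C5 forms and N3-C7 forms, so a ring of five atoms closes, `CC(=O)N[C@@H]1CN=NN1CC#N`, with the acetamido group on the carbon next to the substituted ring nitrogen.

From these structures the forecaster reasoned that the cyano group would pull electron density out of the azide. It reasoned that the acetamido nitrogen would feed density into the double bond. The forecaster judged the two partners a suitably paired couple, and it thought that this would ease the climb compared with a plain alkyl azide on a simple alkene. Against that, the forecaster argued that the azide would have to bend and that the alkene would give up part of its conjugation with the amide nitrogen. For the reaction energy the forecaster reasoned that trading a carbon-carbon pi bond and the pi system of the azide for two sigma bonds should release energy. It expected the ring and the lost conjugation to take part of that back.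

The convention for the energies comes at this point: barriers are counted from the separated molecules; unless something else is named they are given in electronic energy, in the gas phase, at ωB97M-V/def2-TZVP//B3LYP-D3(BJ)/def2-SVP. For the saddle point, whose reacting atoms form a ring of five atoms, the calculation finds a 13.1 kcal/mol barrier in electronic energy above the separated molecules at ωB97M-V/def2-TZVP//B3LYP-D3(BJ)/def2-SVP in the gas phase. On the height of the climb, the blind forecast of 17.0 kcal/mol for the barrier in electronic energy above the separated molecules at ωB97M-V/def2-TZVP//B3LYP-D3(BJ)/def2-SVP in the gas phase came out 3.9 kcal/mol too high. The two sides of the equation are linked by a reaction energy in electronic energy between the separate, relaxed molecules of the two sides at ωB97M-V/def2-TZVP//B3LYP-D3(BJ)/def2-SVP in the gas phase that comes to -36.0 kcal/mol. The blind forecast of -24.0 kcal/mol for the reaction energy in electronic energy between the separate, relaxed molecules of the two sides at ωB97M-V/def2-TZVP//B3LYP-D3(BJ)/def2-SVP in the gas phase came out 12.0 kcal/mol too high.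

One and the same saddle point can be quoted from another starting point. For azide and enamide after their meeting the optimised structures yield a 21.4 kcal/mol barrier in electronic energy above the complex of the two partners at ωB97M-V/def2-TZVP//B3LYP-D3(BJ)/def2-SVP in the gas phase. At the level of the geometries, counted from the complex of the two partners the barrier in electronic energy at B3LYP-D3(BJ)/def2-SVP in the gas phase is 10.7 kcal/mol higher than counted from the separated molecules. One caution: in a basis of this size each partner borrows the other's basis functions once the two are close, which lowers the complex and the transition state by a few kcal/mol against the separated molecules (basis-set superposition).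

Next the level of theory is varied: keeping the structures of the saddle point and of the minima on both sides as B3LYP-D3(BJ)/def2-SVP gave them, the barrier in electronic energy above the separated molecules in the gas phase is 6.0 kcal/mol at B3LYP-D3(BJ)/def2-SVP, 9.4 kcal/mol at M06-2X/6-31G(d), 15.4 kcal/mol at M06-2X/def2-TZVP, 11.9 kcal/mol at ωB97X-D/6-311+G(d,p) and 13.1 kcal/mol at ωB97M-V/def2-TZVP. Against the geometry's own level, going from B3LYP-D3(BJ)/def2-SVP to M06-2X/6-31G(d)//B3LYP-D3(BJ)/def2-SVP, in electronic energy in the gas phase, raises the barrier, counted from the separated molecules, by 3.4 kcal/mol. With the same functional in another basis, going from B3LYP-D3(BJ)/def2-SVP to M06-2X/def2-TZVP//B3LYP-D3(BJ)/def2-SVP, in electronic energy in the gas phase, raises the barrier, counted from the separated molecules, by 9.3 kcal/mol. For the remaining functional, going from B3LYP-D3(BJ)/def2-SVP to ωB97X-D/6-311+G(d,p)//B3LYP-D3(BJ)/def2-SVP, in electronic energy in the gas phase, raises the barrier, counted from the separated molecules, by 5.9 kcal/mol.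

The medium comes last. For acetonitrile, going from the gas phase to a conductor-like polarizable continuum model of acetonitrile at B3LYP-D3(BJ)/def2-SVP, in electronic energy, raises the barrier, counted from the separated molecules, by 4.2 kcal/mol, and going from the gas phase to the SMD (solvation model based on density) continuum model of acetonitrile at B3LYP-D3(BJ)/def2-SVP, in electronic energy, raises the barrier, counted from the separated molecules, by 2.7 kcal/mol. For toluene, going from the gas phase to a conductor-like polarizable continuum model of toluene at B3LYP-D3(BJ)/def2-SVP, in electronic energy, raises the barrier, counted from the separated molecules, by 2.2 kcal/mol, and going from the gas phase to the SMD (solvation model based on density) continuum model of toluene at B3LYP-D3(BJ)/def2-SVP, in electronic energy, moves the barrier, counted from the separated molecules, by 0.8 kcal/mol, which counts as about the same.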